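Here is today's step, so copy it down and keep it in front of you: `CC(C)C[C@@H]1C[C@H:2]2[CH:6]=[N:3][C@:4]1(C)[N:1]=[N:7]2>>CC(C)C[C@@H]1C[CH:2]=[CH:6][N:3]=[C:4]1C.[N:7]#[N:1]`.

The forecaster thought that a step giving off dinitrogen should run strongly downhill. It reasoned that the transition state should then come early on the path.

As drawn, from left to right, this step is a retro-Diels-Alder loss of dinitrogen from the bicyclic adduct of an azine and an alkene.

What can you read off the drawing by yourself? The six-membered ring runs through C2, C6, N3, C4, N1 and N7, with one double bond between N1 and N7 and another between C6 and N3. C2 and C4 are also linked by a two-carbon bridge, and that bridge carries the isobutyl group. As drawn, two bonds break, C4-N1 and N7-C2, and N1 and N7 leave as dinitrogen. In the ring that stays behind, C6-N3 drops to a single bond, while C4-N3 and C2-C6 each rise to a double bond; in the departing dinitrogen, N1-N7 rises to a triple bond.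

Are the two breaking bonds alike? Look at their carbons. C4 carries a methyl group and stands next to N3. C2 carries a hydrogen and stands next to C6.

The forecaster reasoned that the lone pair on N3 could support C4 as C4-N1 breaks. It reasoned that C2 should be less able to support the rupture of N7-C2. The forecaster concluded that C4-N1 should be the longer of the two at the transition state. The forecaster mistakenly assumed that a ring like this should need heating to lose dinitrogen, though such adducts normally lose it spontaneously, and it judged the height of the barrier from that assumption.

Now open the calculation and take the two breaking bonds one at a time. How far has each one stretched on the way to the saddle point? Start with the bond at the methyl-bearing carbon. The optimised structures have C4-N1 measuring 1.52 Å at the reactant end of the path and C4-N1 measuring 1.80 Å at the transition state. The forecast of 2.25 Å for C4-N1 is 0.45 Å longer than the calculated value.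

Turn now to the bond at the other carbon, where you find N7-C2 measuring 1.51 Å at the reactant end of the path and N7-C2 measuring 1.84 Å at the transition state. The forecast of 1.95 Å for N7-C2 is 0.11 Å longer than the calculated value and counts as a hit.

Set the two side by side on the board. C4-N1 at the transition state, 1.80 Å, is shorter than N7-C2, 1.84 Å.

Lengths are one measure, and bond orders are another. A word on what those mean here: the bond orders are of Wiberg's kind, in the IAO basis and the charges are IAO charges, at B3LYP-D3(BJ)/def2-SVP. For the two breaking bonds the saddle point shows a bond order of 0.57 for C4-N1 at the transition state and a bond order of 0.57 for N7-C2.

What about the other bonds of the ring? Here the structure has a bond order of 1.24 for C4-N3 and a bond order of 1.24 for C2-C6. Beside these stand a bond order of 2.33 for N1-N7 and a bond order of 1.59 for C6-N3.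

How far along the path does that put the saddle point? The two breaking bonds have made 38% of their change in bond order on average. The blind forecast that the transition state would be early holds: this is an early transition state.

And how do the two breaking bonds move relative to each other? The path runs in one stage, and along the path N7-C2 and C4-N1 change together. N7-C2 and C4-N1 are about equally far along at the transition state.

That leaves the energies, and you need one convention in your notes before any of them: the level is ωB97M-V/def2-TZVP//B3LYP-D3(BJ)/def2-SVP in the gas phase and the energies are given in electronic energy, unless something else is named; a barrier is counted from the minimum at the reactant end of the path.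

Compare the two ends of the path and you meet a reaction energy of -35.6 kcal/mol in electronic energy between the minima at the two ends of the path at ωB97M-V/def2-TZVP//B3LYP-D3(BJ)/def2-SVP in the gas phase.

How high, then, is the barrier between those two ends? With the saddle point and the minima on both sides kept as optimised at B3LYP-D3(BJ)/def2-SVP, the barrier in electronic energy above the minimum at the reactant end of the path in the gas phase comes to 7.1 kcal/mol at B3LYP-D3(BJ)/def2-SVP, 9.4 kcal/mol at M06-2X/6-311+G(d,p), 10.0 kcal/mol at M06-2X/6-31G(d), 10.8 kcal/mol at ωB97X-D/def2-TZVP and 10.6 kcal/mol at ωB97M-V/def2-TZVP. The blind forecast of 26.0 kcal/mol for the barrier in electronic energy above the minimum at the reactant end of the path at ωB97M-V/def2-TZVP//B3LYP-D3(BJ)/def2-SVP in the gas phase lies 15.4 kcal/mol over the calculated value.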